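Start with the bonds you have to make and break, and read them off the drawing: `c1csc([C:6]#[N+:8][O-:5])c1.O=C(C(F)(F)F)[CH:3]=[CH2:7]>>O=C(C(F)(F)F)[C@@H:3]1[C:6](c2cccs2)=[N:8][O:5][CH2:7]1`. Two bonds form, C6-C3 and O5-C7. C3-C7 drops to a single bond, and C6-N8, drawn triple on the left, is drawn double on the right. The step drawn here, read from left to right, is a 1,3-dipolar cycloaddition of a nitrile oxide to an alkene. Here partner A is `[O-:5][N+:8]#[C:6]c1cccs1`, which bears O5, C6 and N8, and partner B is `[CH2:7]=[CH:3]C(=O)C(F)(F)F`, which bears C3 and C7.

Now look at what sits on the reacting atoms. C6 carries a thiophene ring. C3 carries a carbonyl group, and that carbonyl group carries a trifluoromethyl group. C7 is a methylene end. The product holds a five-membered ring made of O5, N8, C6, C3 and C7.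

That leaves you with a handful of open questions. How far apart are the reacting atoms at the saddle point? How much of each new bond exists there? Which partner gives up charge? What does it cost to bend the two molecules into shape, and how high is the climb?

Take the distances first. The optimised structure has lengths of 2.29 Å for C6-C3 and 2.06 Å for O5-C7 at the transition state. For comparison, the finished ring has C6-C3 measuring 1.53 Å at the product end of the path and O5-C7 measuring 1.44 Å.

What about the bonding itself? Before you count anything, note that charges are IAO charges and bond orders are Wiberg bond orders in the IAO basis, at B3LYP-D3(BJ)/def2-SVP. The bond order of C6-C3 at the transition state, 0.25, is smaller than that of O5-C7, 0.34. The other ring bonds show C6-N8 with a bond order of 2.05 at the transition state, C3-C7 with a bond order of 1.51 and O5-N8 with a bond order of 1.37. How far along the way to the product is that? C6-C3 has covered 26% of the way to its product bond order, and O5-C7 has covered 36% of the way to its product bond order. The two forming bonds have made 31% of their change in bond order on average, and the saddle point is early. Is there any intermediate to worry about along the way? In the calculation, the path has a single stage.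

Which partner gives electrons, then? Partner A has given up 0.07 e of charge at the transition state, and partner B has taken up 0.07 e of charge at the transition state.

Now you can turn to energies. From here on, unless the sentence names something else, read every energy as free energy (harmonic, 1 atm) at ωB97M-V/def2-TZVP on geometries from B3LYP-D3(BJ)/def2-SVP in the gas phase and every barrier as measured from the separated molecules. What does the bending cost each partner? The electronic distortion energy of partner A at B3LYP-D3(BJ)/def2-SVP in the gas phase, 19.7 kcal/mol, is larger than that of partner B, 5.4 kcal/mol. Once bent, the two partners meet with an electronic interaction energy of -21.0 kcal/mol between the two distorted partners at the transition state at B3LYP-D3(BJ)/def2-SVP in the gas phase.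

So how high is the climb for you to get over? The calculation gives a barrier of 22.7 kcal/mol above the separated molecules, in free energy (harmonic, 1 atm) at ωB97M-V/def2-TZVP//B3LYP-D3(BJ)/def2-SVP in the gas phase. And where does the step end? It closes with a -27.5 kcal/mol reaction energy between the separate, relaxed molecules of the two sides, in free energy (harmonic, 1 atm) at ωB97M-V/def2-TZVP//B3LYP-D3(BJ)/def2-SVP in the gas phase.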